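Isopropyl member: `CC(C)[C:8]#[N+:3][CH-:5][C:10](C)=[C:1](C)[CH3:9]>>CC(C)/[CH:8]=[N:3]/[CH:5]=[C:10](/C)[C:1](C)=[CH2:9]`

Cyano member: `C[C:1]([CH3:9])=[C:10](C)[CH-:5][N+:3]#[C:8]C#N>>C[C:1](=[CH2:9])/[C:10](C)=[CH:5]\[N:3]=[CH:8]\C#N`

As drawn, from left to right, either reaction is a [1,6] shift of hydrogen from a methyl group, cis to the dipole on the far carbon of the vinyl group, to the nitrile carbon of a C-vinyl nitrile ylide, giving a 2-azatriene.

Same in both reactions: a chain running from the methyl carbon C9 through C1, C10, C5 and N3 to C8. C1 also carries a methyl group, C10 carries one as well, and the two are drawn joined by a double bond. N3 has the formal plus charge and a triple bond to C8, and C5 has the formal minus charge. H9 starts on C9. For the isopropyl member and the cyano member alike, H9-C9 breaks and H9-C8 forms. In the same step, C9-C1 rises to a double bond, C10-C5 rises to a double bond, and C1-C10 drops to a single bond. The triple bond at the nitrogen is drawn as a double bond on the product side, and both formal charges are gone there. The one change between the members is the group on C8: an isopropyl group in the isopropyl member, a cyano group in the cyano member. That group sits directly on a reacting atom, the carbon that takes up H9. The isopropyl member gives `[CH2:9]=[C:1](C)/[C:10](C)=[CH:5]\[N:3]=[CH:8]\C(C)C` and the cyano member gives `[CH2:9]=[C:1](C)/[C:10](C)=[CH:5]\[N:3]=[CH:8]\C#N`, each neutral, with C9 as a terminal methylene group and the former H9 on C8 beside the varied group.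

Each structure is the one optimised in the gas phase, with the solvent model added by a single-point calculation; no lower barrier is named where the two lie within 1.0 kcal/mol; the barriers are given in electronic energy, all of them at B3LYP-D3(BJ)/def2-SVP; both members' barriers are counted from the reactant at its lowest located minimum.

The barriers in the gas phase are 12.2 kcal/mol for the isopropyl member and 13.9 kcal/mol for the cyano member: the two lie 1.7 kcal/mol apart, and the isopropyl member has the lower barrier.

The isopropyl member comes to a barrier of 12.9 kcal/mol in a conductor-like polarizable continuum model of toluene, the cyano member to one of 14.7 kcal/mol; the isopropyl member's is the lower by 1.8 kcal/mol.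

The change from the gas phase to the conductor-like model of toluene moves the isopropyl member's barrier by +0.7 kcal/mol and the cyano member's by +0.8 kcal/mol; with its sign, as the cyano member's barrier less the isopropyl member's, the gap reads +1.7 kcal/mol and then +1.8 kcal/mol: a move of 0.1 kcal/mol.

Among 123 counted pairs that 113 reactions of the class form, barriers move by 0.6 kcal/mol in the median, gaps by 0.1 kcal/mol, each taken without its sign; in eight of ten pairs the gap moves by 0.3 kcal/mol at most; taken over the 40 pairs whose gap is called in the gas phase: the same order in the conductor-like model of toluene in 35, the other order in none, too close to call in 5; this pair is one of those counted.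

For a further pair of this class, the gap in the gas phase stands for the gap in the conductor-like model of toluene, give or take 0.3 kcal/mol in eight cases of ten; a barrier by itself moves by 0.6 kcal/mol in the median, at least twice as far as a gap (0.1 kcal/mol); how true the continuum model is lies outside these numbers.

This pair's gap moves by 0.1 kcal/mol, within the allowance of 0.3 kcal/mol; the isopropyl member has the lower barrier in the gas phase and in the conductor-like model of toluene alike: the order holds.

How often such an estimate holds was counted on some computed cases of the class; for further cases it may hold less often.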